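`C/[N+:1]([CH2-:9])=[CH:3]/C.CO[CH:4]=[CH2:8]>>CO[C@@H:4]1[C@H:3](C)[N:1](C)[CH2:9][CH2:8]1`

`C/[N+:1]([CH2-:9])=[CH:3]/[C:5](C)=O.CO[CH:4]=[CH2:8]>>CO[C@H:4]1[C@@H:3]([C:5](C)=O)[N:1](C)[CH2:9][CH2:8]1`

Taken from left to right as drawn, each of the two reactions is a 1,3-dipolar cycloaddition of an azomethine ylide to an alkene.

The methyl member and the acetyl member start from the same alkene, with a methoxy group on C4 and a methylene end at C8. Their ylides are built on the same frame: N1 carries a methyl group, a double bond to C3 and a single bond to the methylene carbon C9, with a formal plus charge on N1 and a formal minus charge on C9. The left-hand side of each member is therefore two separate molecules, the ylide and the alkene. The right-hand side of each is one molecule, a saturated five-membered ring of N1, C3, C4, C8 and C9, with no formal charges. In both members, the right-hand side has two new bonds, C3-C4 and C9-C8. C3-N1 drops to a single bond, and C4-C8 drops to a single bond. One group is changed, and it sits on C3: a methyl group in the methyl member, and in the acetyl member an acetyl group joined through its carbonyl carbon C5. C3 is itself an atom whose bonds change, and the group stands directly on it on both sides. On the right-hand side, C3 is the ring carbon between N1 and C4.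

Two reaction energies within 1.0 kcal/mol of each other are too close to call; otherwise the more negative one is named as the lower; for both members the reaction energy is taken between the separate, relaxed molecules of the two sides, right-hand side less left-hand side; the four numbers rest on the structures optimised at B3LYP-D3(BJ)/def2-SVP; the reaction energies compared are electronic ones, for the gas phase.

At B3LYP/def2-SVP the reaction energy of the methyl member is -56.0 kcal/mol and that of the acetyl member -40.4 kcal/mol; the difference comes to 15.6 kcal/mol, and the lower value belongs to the methyl member.

The methyl member has a reaction energy of -62.3 kcal/mol at B3LYP-D3(BJ)/def2-SVP, the acetyl member one of -48.3 kcal/mol, so that the methyl member lies 14.0 kcal/mol lower.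

The difference, the acetyl member's reaction energy less the methyl member's, is what a formal exchange would cost or give: the acetyl member's reaction forwards together with the methyl member's backwards.

The methyl member's reaction energy shifts by -6.3 kcal/mol between B3LYP/def2-SVP and B3LYP-D3(BJ)/def2-SVP; the acetyl member's shifts by -7.9 kcal/mol: the difference goes from +15.6 kcal/mol to +14.0 kcal/mol, a change of 1.6 kcal/mol.

Within the class (603 counted pairs from 487 reactions), a reaction energy shifts by 7.7 kcal/mol in the median, a difference by 0.8 kcal/mol (sizes only); eight in ten differences change by 1.4 kcal/mol at most; a lower member can be named at B3LYP/def2-SVP in 487 pairs: at B3LYP-D3(BJ)/def2-SVP the same member is lower in 442, the other in 2, and the call is too close in 43; the pairs counted for the class include this pair.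

For a pair of the class that was not counted, no correction is applied: the difference at B3LYP/def2-SVP is taken over at B3LYP-D3(BJ)/def2-SVP, and eight times out of ten that misses by 1.4 kcal/mol or less; in 442 of the 487 ranked pairs the lower member stays the same; single reaction energies are shifted at least twice as much, 7.7 kcal/mol against 0.8 kcal/mol in the median; agreement between the two settings is counted; the accuracy of either level is a separate matter.

In this pair the difference changes by 1.6 kcal/mol, outside the rule's 1.4 kcal/mol; at B3LYP/def2-SVP as at B3LYP-D3(BJ)/def2-SVP, the lower reaction energy belongs to the methyl member.

How often such an estimate holds was counted on some computed cases of the class; for further cases it may hold less often.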